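`C[SiH2:8][CH2:3]/[CH:5]=[CH:7]/c1ccc(Br)cc1`

Si8-C7 has to be made and Si8-C3 has to be broken, and everything else in these notes hangs on those two bonds; the reaction as drawn, with the reacting atoms labelled: `C[SiH2:8][CH2:3]/[CH:5]=[CH:7]/c1ccc(Br)cc1>>C[SiH2:8][C@@H:7](c1ccc(Br)cc1)[CH:5]=[CH2:3]`. As drawn, from left to right, this step is a 1,3-silyl shift of an allylsilane.

Left side first. The reactant, `C[SiH2:8][CH2:3]/[CH:5]=[CH:7]/c1ccc(Br)cc1`, has a three-carbon chain, C3, C5 and C7, with silicon on the C3 end. C3 is a methylene carbon bonded to Si8 and to C5. C5 carries one hydrogen and is double-bonded to C7. C7 carries one hydrogen and a para-bromophenyl group. That double bond is drawn trans, with C3 and the aryl group on opposite sides of it. Si8 carries a methyl group and two hydrogens, and its fourth bond goes to C3.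

Right side. The product, `[CH2:3]=[CH:5][C@@H:7]([SiH2:8]C)c1ccc(Br)cc1`, has silicon on the other end of the same chain. C7 now holds four different groups: one hydrogen, the para-bromophenyl group, Si8 and C5. That makes C7 a stereocentre, and the product is drawn as one configuration at it. C5 still has its one hydrogen, and C3 is now a methylene end, so the C3 and C5 pair forms a vinyl group on C7.

Now the bookkeeping, atom by atom. One bond forms: Si8-C7, the new bond from silicon to the carbon that bears the aryl group. One bond breaks: Si8-C3. The carbon chain also has to reshuffle as drawn. C5-C7 drops to a single bond, and C3-C5 rises to a double bond. Si8 keeps its methyl group and its two hydrogens throughout. The para-bromophenyl group stays on C7, and the bromine stays on the aromatic ring, away from the reacting atoms.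

So the silicon group travels from C3 to C7, with C5 in the middle of the chain taking no bond to silicon on either side. The questions for this step are how high the path climbs, and how far Si8-C7 and Si8-C3 have each come at the saddle point.

At B3LYP-D3(BJ)/def2-SVP in the gas phase: electronic energies, counted from the minimum at the reactant end of the path; a bond's progress is the share made of its change in Wiberg bond order between the path's two ends. 48.8 kcal/mol up to the saddle point, +6.4 kcal/mol from end to end of the path. At the saddle point Si8-C7 measures 2.36 Å (bond order 0.22) and Si8-C3 measures 2.47 Å (bond order 0.19). 53%: so far, on the mean, the two forming and breaking bonds have come at the saddle point; over 181 steps of the class, computed alike, the median is 51%, and the middle eight tenths run from 49% to 53%: this step lies at the upper edge of that span, within a point of its end. Up to a reaction energy of +4.2 kcal/mol, their median, these steps make up the less uphill half, with saddle points at a median of 51%; the other half at 53%: in this class the bonds have come less far at the saddle points of the less uphill steps; this step is of the more uphill half. Its class beside two others computed alike, in the order of their median reaction energies; each gives that median and the median of how far the bonds have come at the saddle points: a retro-Diels-Alder loss of carbon dioxide from the bicyclic adduct of a 2-pyrone and an alkyne, 372 steps: -53.4 kcal/mol, 39%; a [2+2] cycloaddition of a ketene with a carbonyl compound to a beta-lactone, 379 steps: -30.4 kcal/mol, 34%; this step's class, 181 steps: +4.2 kcal/mol, 51%. In 0 of every 100 steps of this step's class the bond that stands in Si8-C7's place is further along at the saddle point than the one in Si8-C3's, in 98 the other way round; in 2 the two are level or no call can be made; in this step Si8-C3 is the further along. Eight of ten or more of the steps of this step's class keep within 2 points of its median; allow for as much on a next step of the class; less far the less uphill that next step is.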